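`[O:3]=[CH2:7].NC[O:5][C:2](=O)O`

Which bonds have to be made and broken among C2, O3, O5 and C7 in `[O:3]=[CH2:7].NC[O:5][C:2](=O)O>>NC[O:5][CH2:7][O:3][C:2](=O)O`?

What changes in this step is this: two carbon-oxygen bonds form, a carbon-oxygen bond breaks and a carbon-oxygen double bond becomes a single bond; the class of this step holds steps that start from two molecules, taken from a public data set and computed anew, that share one pattern of such changes with it. The sorting looks at the changing bonds and at which of them share an atom, at nothing beyond in the molecules; the members hold up to 10 non-hydrogen atoms.

Which molecules bring these atoms? Formaldehyde supplies C7 and O3: C7 bears two hydrogens and a double bond to O3, and O3 bears nothing else. The other molecule is an open chain. An amino group stands on a methylene carbon, that carbon is bonded to O5, and O5 is bonded to the carbonyl carbon C2. Besides O5, C2 bears a doubly bonded oxygen and a hydroxyl group.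

Which partner does each oxygen take? O5 gives up C2 for C7: C2-O5 breaks and C7-O5 forms. O3 keeps C7 and gains C2: C2-O3 forms, and C7-O3 drops to a single bond.

What shape do the reacting atoms take? At the saddle point C2, O3, C7 and O5 form a ring of four atoms.

What is new in the product? The new unit is a methylene bridge between two oxygens: C7 now bears O5, O3 and its two hydrogens, and C2 bears O3 in the place of O5.

The geometries come from B3LYP-D3(BJ)/def2-SVP; the barriers, electronic energies in the gas phase, count from the separated molecules.

-4.8 kcal/mol: by so much this step's barrier moves from B3LYP/def2-SVP, 47.3 kcal/mol, to B3LYP-D3(BJ)/def2-SVP, 42.5 kcal/mol. For that change the class's median is -4.5 kcal/mol over 102 steps computed alike; eight of ten lie between -6.0 kcal/mol and -3.7 kcal/mol; this step lies inside that span. For a next step of this class computed alike, add the class's median to its barrier at B3LYP/def2-SVP and allow 1.5 kcal/mol either way for the barrier at B3LYP-D3(BJ)/def2-SVP: in the class itself that held for eight of ten or more of the steps. This step's own barriers, 47.3 kcal/mol at B3LYP/def2-SVP and 42.5 kcal/mol at B3LYP-D3(BJ)/def2-SVP, differ by 4.8 kcal/mol; the sum with the median, 42.8 kcal/mol, is 0.3 kcal/mol off, within the allowance. This step is itself among the 102 steps counted.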